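Look at the step as drawn, `O=[C:9]=[C:4](Cl)Cl.c1cc([C:3]#[CH:5])co1>>O=[C:9]1[C:4](Cl)(Cl)[CH:5]=[C:3]1c1ccoc1`, and start with the groups on the reacting atoms. C4 carries two chlorine atoms and is double-bonded to C9, and C9 carries the oxygen. On the other molecule, C3 carries the furan ring, C5 carries a single hydrogen, and a triple bond joins the two. What must change? You need two new bonds, C4-C5 and C9-C3, so a ring of four carbon atoms closes. C4-C9 drops to a single bond, and C3-C5 is drawn triple on the left and double on the right.

The step drawn here, read from left to right, is a [2+2] cycloaddition of a ketene with an alkyne to a cyclobutenone.

Where do the structures come from? The saddle point and the minima on both sides were optimised at B3LYP-D3(BJ)/def2-SVP, and each other level you meet today is a single point on those structures. Two questions are open now. How high is the barrier, and how far does that number differ from level to level?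

Before any energy, you need the convention: unless something else is named, an energy here is an electronic energy at B3LYP-D3(BJ)/def2-SVP in the gas phase and a barrier is counted from the separated molecules. So what does the geometry's own level give? The calculation arrives at a barrier of 13.9 kcal/mol at B3LYP-D3(BJ)/def2-SVP in the gas phase, in electronic energy, above the separated molecules. Between the two sides of the arrow, you get a -59.6 kcal/mol reaction energy at B3LYP-D3(BJ)/def2-SVP in the gas phase, in electronic energy, between the separate, relaxed molecules of the two sides.

Now keep the structures and change the level. What comes out at ωB97X-D/def2-SVP? Here you read a barrier of 18.1 kcal/mol at ωB97X-D/def2-SVP//B3LYP-D3(BJ)/def2-SVP in the gas phase, in electronic energy, above the separated molecules, and for the two sides, a -64.0 kcal/mol reaction energy at ωB97X-D/def2-SVP//B3LYP-D3(BJ)/def2-SVP in the gas phase, in electronic energy, between the separate, relaxed molecules of the two sides. Set that barrier beside your reference. With B3LYP-D3(BJ)/def2-SVP as the reference, ωB97X-D/def2-SVP//B3LYP-D3(BJ)/def2-SVP gives a barrier, counted from the separated molecules, that is 4.2 kcal/mol higher, in electronic energy in the gas phase.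

One basis set remains, so turn to ωB97X-D/6-311+G(d,p). What do you find there? This single point yields a barrier of 18.8 kcal/mol at ωB97X-D/6-311+G(d,p)//B3LYP-D3(BJ)/def2-SVP in the gas phase, in electronic energy, above the separated molecules, and across the arrow stands a -60.4 kcal/mol reaction energy at ωB97X-D/6-311+G(d,p)//B3LYP-D3(BJ)/def2-SVP in the gas phase, in electronic energy, between the separate, relaxed molecules of the two sides. And the shift for this barrier? With B3LYP-D3(BJ)/def2-SVP as the reference, ωB97X-D/6-311+G(d,p)//B3LYP-D3(BJ)/def2-SVP gives a barrier, counted from the separated molecules, that is 4.9 kcal/mol higher, in electronic energy in the gas phase.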